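`C[C:2]#[CH:5].Cl[B:1](Cl)[Cl:6]`

C5-B1 has to form, C2-Cl6 has to form and B1-Cl6 has to break in the reaction `C[C:2]#[CH:5].Cl[B:1](Cl)[Cl:6]>>C/[C:2](=[CH:5]/[B:1](Cl)Cl)[Cl:6]`.

The step drawn here, read from left to right, is a haloboration of an alkyne, boron and the halogen adding to one side over four centres.

What are the two molecules? One is propyne, a terminal alkyne: C5-C2 is its triple bond, C2 carries a methyl group and C5 carries a hydrogen. The other is boron trichloride, in which B1 bears three chlorine atoms, Cl6 among them.

Which bonds change, and between which atoms? C5-B1 forms, joining boron to the terminal carbon of the alkyne. C2-Cl6 forms at the carbon with the methyl group. B1-Cl6 breaks, and Cl6 leaves boron for C2.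

What is new in the product? C5-C2 is drawn there as a double bond. C5 now bears a dichloroboryl group beside its hydrogen, and C2 bears Cl6 beside its methyl group.

Both barriers count from the separated molecules, at B3LYP-D3(BJ)/def2-SVP, with geometries and harmonic frequencies of that level, as ideal gases at 298.15 K and 1 atm each; in this class two molecules meet at the saddle point.

From electronic to Gibbs free energy a barrier adds three changes: zero-point energy, thermal enthalpy, and entropy times minus the temperature.

A correction of +11.2 kcal/mol leads from this step's barrier of 9.3 kcal/mol in electronic energy to 20.5 kcal/mol in free energy.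

Two molecules become one unit at the saddle point, so free motion turns into vibration: the entropy term alone comes to +11.1 kcal/mol.

Over 59 counted steps of the class: a median correction of +12.3 kcal/mol, +10.4 kcal/mol to +13.9 kcal/mol for four in five; this step's correction lies inside that range.

For a further step of the class: its electronic barrier plus 12.3 kcal/mol, margin 1.9 kcal/mol: enough in at least four of five counted steps.

Here: 9.3 kcal/mol plus 12.3 kcal/mol makes 21.6 kcal/mol, against 20.5 kcal/mol computed: 1.1 kcal/mol apart, inside the margin.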